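`C[C:5](N)([C:4]#N)[C-:3]=[NH2+:9]`

In the reactant one carbon, C5, carries a methyl group, an amino group and a cyano group, and its fourth neighbour, C3, bears a formal negative charge and a double bond to N9, a positively charged nitrogen with two hydrogens: `C[C:5](N)([C:4]#N)[C-:3]=[NH2+:9]>>C/[C:5](N)=[C:3](\[C:4]#N)[NH2:9]`. The steps of one class all share one pattern of changing bonds between the same elements; in this step a carbon-carbon bond forms, a carbon-carbon bond breaks, a carbon-carbon single bond becomes a double bond and a carbon-nitrogen double bond becomes a single bond; the members are steps that start from one molecule, taken from a public data set and computed anew. Of a structure only the changing bonds, and which of them have an atom in common, decide on membership; 9 non-hydrogen atoms is the largest member's size. The reactant is one molecule with two formal charges of opposite sign on neighbouring atoms, C3 and N9, and a net charge of zero. C3 carries no hydrogen; its only neighbours as drawn are C5 and N9. C4, the carbon of the cyano group, is bound to C5 by a single bond. That bond, C5-C4, breaks, and C3-C4 forms, which places the cyano group on C3. In the same step C3-N9 drops to a single bond and C3-C5 rises to a double bond. At the saddle point, C3, C4 and C5 form a three-membered ring, and N9 lies outside it. The product is a neutral alkene with no formal charges: the new double bond joins C3 to C5, C3 now bears the cyano group and the amino group of N9, and C5 bears the methyl group and its amino group. Measured from the minimum at the reactant end of the path, the two barriers share one level, B3LYP-D3(BJ)/def2-SVP in the gas phase, which also gave geometries and harmonic frequencies; in this class one molecule passes through the saddle point. Vibrations keep half a quantum each even at absolute zero: the zero-point energy; its change on the way to the saddle point goes into the barrier. In electronic energy the barrier is 23.0 kcal/mol, with zero-point energy 21.4 kcal/mol: this step's correction comes to -1.6 kcal/mol. 114 steps counted for the class: a median correction of -1.7 kcal/mol, four in five between -2.2 kcal/mol and -1.3 kcal/mol; this step's correction lies inside that range. With 1.7 kcal/mol taken off, the electronic barrier met the barrier with zero-point energy within 0.5 kcal/mol in at least four of five counted steps; the same serves for a further step of the class. Tried on this step: 23.0 kcal/mol with 1.7 kcal/mol taken off comes to 21.3 kcal/mol; the calculation gives 21.4 kcal/mol: 0.1 kcal/mol off, inside the margin.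

How often such an estimate holds was counted on some computed cases of the class; for further cases it may hold less often.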